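In `C/[C:4](=[C:8](\O)[C:7](=O)O)[NH2:2]>>C[C:4]#[C:8]O.O=[C:7](O)[NH2:2]` C7-N2 forms, C7-C8 breaks, C4-N2 breaks and C8-C4 rises to a triple bond. The steps classed with this one are steps that start from one molecule, taken from a public data set and computed anew; they share one pattern of bonds with it: a carbon-nitrogen bond forms, a carbon-carbon bond breaks, a carbon-nitrogen bond breaks and a carbon-carbon double bond becomes a triple bond. The class takes in which changing bonds share an atom and leaves out all else in a structure; in size the members go up to 10 non-hydrogen atoms. The reactant is an open-chain unsaturated carboxylic acid, and its double bond joins C4 to C8. C4 carries a methyl group and the amino group through N2. C8 carries a hydroxyl group and the carboxyl carbon C7, which has a carbonyl oxygen and a hydroxyl oxygen of its own. The drawing fixes the double bond with the methyl group and the hydroxyl group on C8 cis to each other, which places N2 and C7 cis as well. N2, C4, C8 and C7 are the reacting atoms; at the saddle point they form a ring of four atoms. The single molecule gives two products. One is an ynol, whose new triple bond joins C4, now bearing its methyl group alone, to C8, now bearing its hydroxyl group alone. The other is carbamic acid, in which the new bond links C7 to N2, and C7 bears the amino group beside the carbonyl oxygen and the hydroxyl oxygen. Counted from the minimum at the reactant end of the path: electronic energies, gas phase, geometries from B3LYP-D3(BJ)/def2-SVP throughout. This step's barrier reads 96.1 kcal/mol at M06-2X/def2-TZVP and 94.5 kcal/mol at ωB97M-V/def2-TZVP, a move by -1.6 kcal/mol. Of its class 56 steps are computed alike: for them that move has a median of -1.4 kcal/mol, and eight of ten lie between -2.4 kcal/mol and -0.4 kcal/mol: this step lies inside that span. What to allow for on a next step of this class computed alike: 1.0 kcal/mol around the barrier at M06-2X/def2-TZVP with the class's median added, as in eight of ten or more of these steps. This step's own barriers, 96.1 kcal/mol at M06-2X/def2-TZVP and 94.5 kcal/mol at ωB97M-V/def2-TZVP, differ by 1.6 kcal/mol; adding the median gives 94.7 kcal/mol and leaves 0.2 kcal/mol: within the allowance. This step belongs to the 56 steps counted.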